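`C[N+:9](=[CH2:8])[N-:6]C(=O)C(F)(F)F.CC(=O)[C:3](C)=[CH2:1]`

Two bonds have to be made, C8-C3 and N6-C1, and the drawing that demands them is `C[N+:9](=[CH2:8])[N-:6]C(=O)C(F)(F)F.CC(=O)[C:3](C)=[CH2:1]>>CC(=O)[C@@:3]1(C)[CH2:8][N:9](C)[N:6](C(=O)C(F)(F)F)[CH2:1]1`. As drawn, from left to right, this step is a 1,3-dipolar cycloaddition of an azomethine imine to an alkene. No bond breaks outright in this drawing: C8-N9 drops to a single bond, and C3-C1 drops to a single bond.

Take nothing on trust and check the atoms one at a time. In `C[N+:9](=[CH2:8])[N-:6]C(=O)C(F)(F)F` the carbon C8 is a methylene end, joined by its double bond to N9. That nitrogen carries the positive formal charge and a methyl group, and it is also joined to N6. N6 carries the negative formal charge and the trifluoroacetyl group. In `CC(=O)[C:3](C)=[CH2:1]` the carbon C3 bears a methyl group and an acetyl group, and C1 is a methylene end of the same double bond. So C8 must reach C3, and N6 must reach C1.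

The drawn product `CC(=O)[C@@:3]1(C)[CH2:8][N:9](C)[N:6](C(=O)C(F)(F)F)[CH2:1]1` holds a five-membered ring. In that drawing C3 keeps its acetyl and methyl groups, N6 keeps its trifluoroacetyl group, N9 keeps its methyl group, and neither nitrogen carries a formal charge.

The optimised transition state is endo, with the carbonyl of the acetyl group s-cis to the C3-C1 double bond. The path runs in one stage. The drawing names the atoms that must meet; distances and energies have to come from the calculation. What follows is electronic energy at B3LYP-D3(BJ)/def2-SVP in the gas phase, with each barrier counted from the complex of the two partners, wherever nothing else is named. By bond order is meant the Wiberg bond order in the IAO basis, by charge the IAO charge.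

How far apart do C8 and C3 stand, and N6 and C1, near the opening of the stretch in which the bonds change? Once 1% of the stretch of the path in which the bonds change lies behind, the electronic energy at B3LYP-D3(BJ)/def2-SVP in the gas phase has come to 1.8 kcal/mol above the complex of the two partners; C8-C3 measures 2.84 Å (bond order 0.05), N6-C1 measures 2.49 Å (0.10).

Where on that stretch does the transition state lie? The transition state comes at 44% of the stretch of the path in which the bonds change.

And how high is that saddle point, for a sceptic who wants a figure? The calculation finds a barrier that comes to 5.9 kcal/mol above the complex of the two partners, in electronic energy at B3LYP-D3(BJ)/def2-SVP in the gas phase. Beside it stands a barrier that comes to 9.4 kcal/mol above the complex of the two partners, in electronic energy at ωB97M-V/def2-TZVP//B3LYP-D3(BJ)/def2-SVP in the gas phase.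

Is the saddle point early or late, judged by the bond orders of C8-C3 and N6-C1? The two forming bonds have made 32% of their change in bond order at the transition state, on average: by that measure (under 40% early, over 60% late) it is early; where it lies on the way, in per cent of the stretch, is another measure.

Now test the close of the stretch: how short are C8-C3 and N6-C1 there, what are their bond orders, and where does the energy stand? Once 100% of the stretch of the path in which the bonds change lies behind, the electronic energy at B3LYP-D3(BJ)/def2-SVP in the gas phase has come to 26.2 kcal/mol below the complex of the two partners; C8-C3 measures 1.65 Å (bond order 0.88), N6-C1 measures 1.55 Å (0.92). The path goes on beyond the point at 100% of that stretch: the energy there is still 6.8 kcal/mol above the minimum at the product end of the path. The step carries a -33.0 kcal/mol reaction energy between the minima at the two ends of the path, in electronic energy at B3LYP-D3(BJ)/def2-SVP in the gas phase.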